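At the reactant end of the path, before any bond has started to change, the molecule is an open chain with a benzene ring at one end, `COc1ccc([C:3]#[N+:2][N-:4][C:9](OC)=[O:7])cc1`. The other end of the path is a ring compound, `COc1ccc(-[c:3]2[o:7][c:9](OC)[n:4][n:2]2)cc1`. As drawn, from left to right, this step is a ring closure of an N-acyl nitrile imine to a 1,3,4-oxadiazole. The ring closes through the carbonyl oxygen of the alkoxycarbonyl group on nitrogen, not through that group's alkoxy oxygen.

Take the reactant the way a synthetic chemist reads any structure on a reaction scheme, atom by atom. C3 carries a benzene ring with a methoxy group in the para position, and a triple bond joins C3 to N2. N2 bears a formal plus charge. N2 is bonded to N4, which bears a formal minus charge. The two charges sit on neighbouring nitrogens, and the molecule as a whole is neutral. N4 carries the methoxycarbonyl group: it is bonded to C9, and C9 holds O7 as a double-bonded oxygen and a methoxy group as its other substituent. Read along the chain and the atoms run C3, N2, N4, C9, O7, with C3 at one end and O7 at the other.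

The drawing asks for one new bond, and it joins those two ends: C3-O7 forms. No bond breaks as drawn. The rest of the change is a reshuffling of bonds already in place. C3-N2 is triple in the reactant and double in the product. C9-O7 drops to a single bond. N4-C9 gains double-bond character. The two nitrogens stay joined by a single bond in both drawings, and the formal charges are gone from the product. No hydrogen sits on any atom of the chain, and none moves.

The product is built around a five-membered ring of one oxygen, two nitrogens and two carbons. What the reacting atoms carry is the same at both ends of the path. C3 keeps the para-methoxyphenyl group, C9 keeps its methoxy group, and N2, N4 and O7 bear no substituent at all.

Energies are electronic, at B3LYP-D3(BJ)/def2-SVP in the gas phase, counted from the minimum at the reactant end of the path; how far a bond has come means the share made of its change in Wiberg bond order between the path's two ends. This step's barrier is 9.1 kcal/mol and its reaction energy -23.8 kcal/mol. At the saddle point C3-O7 measures 2.23 Å (bond order 0.22). 19%: so far the forming bond has come at the saddle point; over 101 steps of the class, computed alike, the median is 16%, and the middle eight tenths run from 15% to 17%: this step lies over the upper end of that span. Halved at the median of their reaction energies, -31.7 kcal/mol, these steps show a median of 16% at the saddle points of the more downhill half and of 16% in the other half: within a point of each other: in this class the two halves do not part; this step is of the less downhill half. Its class beside two others computed alike, in the order of their median reaction energies; each gives that median and the median of how far the bonds have come at the saddle points: 204 steps of the kind a 1,3-dipolar cycloaddition of an azide to an alkyne: -66.6 kcal/mol, 22%; this step's own class, 101 steps: -31.7 kcal/mol, 16%; 227 steps of the kind a loss of carbon monoxide from a pyrrole-2,3-dione to an imidoylketene: +38.0 kcal/mol, 74%. A next step of this step's class has one point to allow for around the class's median: eight of ten or more of its steps keep within that. With the geometries unchanged, a better level, ωB97M-V/def2-TZVP, gives this step a reaction energy of -32.4 kcal/mol. At ωB97M-V/def2-TZVP the median reaction energy for this step's class would be about -41 kcal/mol in place of -31.7 kcal/mol. At ωB97M-V/def2-TZVP the median reaction energy for the loss of carbon monoxide from a pyrrole-2,3-dione to an imidoylketene would be about +29 kcal/mol in place of +38.0 kcal/mol.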